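The first thought on seeing the structures went to the charges on the two sides: `c1cc2c(cc1)CCN(C(C[N:4](C[C@H](O)CC)CCC[CH2:9][Br:8])=O)[C@@H]2C1CCCCC1>>[N+:4]1(CC(=O)N2[C@@H](c3ccccc3CC2)C2CCCCC2)(C[C@H](O)CC)CCC[CH2:9]1.[Br-:8]`. As drawn, the step is a displacement of bromide by an amine of the same chain, which closes a ring. The forecaster reasoned that two neutral groups would here become a cation and an anion. It argued that in the gas phase this separation would have to be paid for largely through electrostatic attraction within the ion pair. The forecaster expected that cost to raise the barrier. It also expected a transition state with the carbon-bromine bond well stretched and the nitrogen-carbon bond substantially formed.

Several features were thought to soften the cost. The forecaster judged N4 a fairly good nucleophile because of its three alkyl-type substituents. The amide carbonyl on one arm and the hydroxyl-bearing arm should reduce its basicity slightly. C9 was expected to be open to attack, and the four-carbon tether should give a favourable ring closure. The forecaster assumed that the ring would prevent a perfectly linear approach. A large polarisable molecule should help to stabilise the charges. From this balance the forecaster inferred a single barrier and one length for each changing bond at the saddle point.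

Now the calculation. Coordinates and energies were taken from a neural network potential named OrbMol v2. The measure is gas-phase electronic energy, from the minimum on the reactant side.

The height of the saddle point comes next. The computation finds a barrier that comes to 28.3 kcal/mol. The blind forecast of 23.0 kcal/mol for the barrier lay 5.3 kcal/mol too low. The energy balance of the step appears as a reaction energy of -14.7 kcal/mol between the path's two minima, the products lying together as an ion pair. The barrier is that of a single initial conformer.

The geometry of the saddle point remains to be examined, bond by bond. In this discussion, GFN2-xTB gave the Wiberg bond orders. The bond that breaks comes up for examination here. The reactant has C9-Br8 of length 1.95 Å at the path's reactant end. The computed saddle point has C9-Br8 with a bond order of 0.51 in the transition structure and C9-Br8 measuring 2.52 Å at the saddle. The guess of 2.55 Å for C9-Br8 came out 0.03 Å too long.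

The remaining question concerns the bond that closes the ring. The product has an N4-C9 length of 1.52 Å at the end of the path. The saddle point shows N4-C9 with a bond order of 0.36 at the saddle point and N4-C9 measuring 2.01 Å at the transition state. The guess of 2.07 Å for N4-C9 turned out 0.06 Å too long. The potential was trained to match ωB97M-V/def2-TZVPD.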